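I read the drawing of the methyl member: `Clc1ccc(/[CH:6]=[S+:4]/[O-:5])cc1.C[C:9]#[CH:3]>>C[C:9]1=[CH:3][C@H:6](c2ccc(Cl)cc2)[S:4][O:5]1`. C6 bears the chlorophenyl ring and one hydrogen. S4 joins C6 to O5. As drawn, S4 carries the positive charge and O5 the negative one. C3 is the terminal alkyne carbon, with its hydrogen. C9 bears the methyl group.

Now the other member. Its alkyne is `[CH:3]#[C:9]C(F)(F)F`, and the partner on the other side stays as it was. The trifluoromethyl group takes the place of the methyl group on C9.

What must happen? C6-C3 forms. O5-C9 forms. C6-S4 drops to a single bond. C3-C9 drops to a double bond. The product ring has five atoms: C6, C3, C9, O5 and S4. I fix one point: the varied group sits directly on C9, an atom of the new bond O5-C9.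

Before any number, I set down the forecaster's line. The forecaster reasoned that the oxygen end of the dipole would act as the nucleophile. It reasoned that the filled orbital of the dipole would meet the empty orbital of the alkyne. It argued that a trifluoromethyl group on C9 would pull electron density from the triple bond and lower that empty orbital. A methyl group should do the opposite. The forecaster judged that oxygen landing on C9 would be a mismatch with that polarization. That mismatch should eat part of the advantage but should not cancel it. The forecaster concluded that the trifluoromethyl member would have the lower barrier. It guessed a size for the gap as well.

For the energies, the level is ωB97M-V/def2-TZVP//B3LYP-D3(BJ)/def2-SVP in the gas phase and the energies are given in electronic energy, unless something else is named; a barrier is counted from the separated molecules. On the order of the two barriers, the blind forecast that the trifluoromethyl member would have the lower barrier holds: the barrier in electronic energy above the separated molecules at ωB97M-V/def2-TZVP//B3LYP-D3(BJ)/def2-SVP in the gas phase for the methyl member, 18.3 kcal/mol, is higher than that for the trifluoromethyl member, 17.0 kcal/mol. The blind forecast of 3.0 kcal/mol for the gap by which the trifluoromethyl member would lie below the other, both barriers taken in electronic energy above the separated molecules at ωB97M-V/def2-TZVP//B3LYP-D3(BJ)/def2-SVP in the gas phase, came out 1.7 kcal/mol too large, which counts as a hit.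

Side by side, the barrier in electronic energy above the separated molecules at ωB97M-V/def2-TZVP//B3LYP-D3(BJ)/def2-SVP in the gas phase of the methyl member lies 1.3 kcal/mol above that of the trifluoromethyl member. A second pair of barriers belongs here: the barrier in electronic energy above the separated molecules at B3LYP-D3(BJ)/def2-SVP in the gas phase for the trifluoromethyl member, 8.3 kcal/mol, is lower than that for the methyl member, 9.6 kcal/mol.

Where does each member end? The reaction energy in electronic energy between the separate, relaxed molecules of the two sides at ωB97M-V/def2-TZVP//B3LYP-D3(BJ)/def2-SVP in the gas phase for the methyl member, -53.5 kcal/mol, is higher than that for the trifluoromethyl member, -56.2 kcal/mol.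

Now the transition states. I want each one bond by bond. By bond order is meant the Wiberg bond order in the IAO basis, at B3LYP-D3(BJ)/def2-SVP. The transition state is early in both members.

I start at the changed carbon. The bond there is O5-C9. O5-C9 at the transition state of the trifluoromethyl member, 2.09 Å, is shorter than that bond at the transition state of the methyl member, 2.24 Å. In bond order, the share of its change in bond order that O5-C9 has made at the transition state of the trifluoromethyl member, 27%, and that at the transition state of the methyl member, 24%, are about the same.

Then I step one atom along, to C3, and ask about C6-C3. C6-C3 stands at 36% of its change in bond order at the transition state of the methyl member, and C6-C3 stands at 31% of its change in bond order at the transition state of the trifluoromethyl member. C6-C3 at the transition state of the methyl member, 2.14 Å, is shorter than that bond at the transition state of the trifluoromethyl member, 2.25 Å.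

Does the barrier go along with the C6-C3 distance at the transition state?

In this pair the lower barrier in electronic energy above the separated molecules at ωB97M-V/def2-TZVP//B3LYP-D3(BJ)/def2-SVP in the gas phase goes with the longer C6-C3 distance at the transition state.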